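We start at the reactant end of the path, with the two partners drawn side by side on the board: the three-nitrogen chain `[NH:7]=[NH+:3][NH-:9]` and the alkene `CO[CH:2]=[CH2:5]`. Each nitrogen of the chain carries one hydrogen. N7 is doubly bonded to N3, N3 bears the positive formal charge, and N9, at the other end of the chain, bears the negative one. In the alkene, C2 holds the methoxy group and C5 is the methylene end.

Now we write the product next to them: `CO[C@@H:2]1[NH:9][NH:3][NH:7][CH2:5]1`. It is a five-membered ring that runs C2, N9, N3, N7, C5 and back to C2, and it carries no formal charge. The methoxy group stays on C2, which is now a stereocentre. Two bonds form, N7-C5 and N9-C2. N7-N3 drops to a single bond, and so does C5-C2. The calculation treats the endo transition state, in which the reacting atoms form a ring of five.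

That leaves several open questions on the board. Where on the path does the transition state lie? How high is it? Does the path have one stage or several? Do the two new bonds change in step, or one after the other?

We need two conventions to follow the path. For the energies, the level is B3LYP-D3(BJ)/def2-SVP in the gas phase and the energies are given in electronic energy, unless something else is named; a barrier is counted from the complex of the two partners. For the bonds, the bond orders are of Wiberg's kind, in the IAO basis and the charges are IAO charges.

We put our first marks on the two gaps, the one from N7 to C5 and the one from N9 to C2. 4% into the stretch of the path in which the bonds change, the electronic energy at B3LYP-D3(BJ)/def2-SVP in the gas phase stands at 8.2 kcal/mol above the complex of the two partners; N7-C5 is 2.64 Å long (bond order 0.06), N9-C2 is 2.66 Å long (0.05).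

Next we move our attention to the top of the climb. Where on the path do we find it? The transition state lies at 50% of the stretch of the path in which the bonds change, and judged by how far the bond changes have come, the transition state is central. For its height, the calculation arrives at a barrier in electronic energy above the complex of the two partners at B3LYP-D3(BJ)/def2-SVP in the gas phase that comes to 20.7 kcal/mol. Right beside it we write a barrier in electronic energy above the complex of the two partners at ωB97M-V/def2-TZVP//B3LYP-D3(BJ)/def2-SVP in the gas phase that comes to 22.6 kcal/mol.

How many stages are there along the way? The path has a single stage.

What about the timing of the two new bonds? N7-C5 reaches half of its change at 53% of the stretch of the path in which the bonds change, and N9-C2 reaches half of its change at 58% of that stretch.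

Now we turn to the product end, where we look at the five-membered ring and read the same two contacts once more. 97% into the stretch of the path in which the bonds change, the electronic energy at B3LYP-D3(BJ)/def2-SVP in the gas phase stands at 16.3 kcal/mol below the complex of the two partners; N7-C5 is 1.54 Å long (bond order 0.96), N9-C2 is 1.61 Å long (0.91).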